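The two reactions are the 2-fluorophenyl member, `C[S@@:3](=[O:2])[CH2:1][CH2:8]c1ccccc1F>>C[S:3][OH:2].Fc1ccccc1[CH:8]=[CH2:1]`, and the dimethoxymethyl member, `COC(OC)[CH2:8][CH2:1][S@:3](C)=[O:2]>>COC(OC)[CH:8]=[CH2:1].C[S:3][OH:2]`.

Taken from left to right as drawn, each of the two reactions is a sulfoxide syn elimination.

Both reactions share the same reacting framework on the left-hand side: S3 carries a methyl group and O2 and is bonded to the methylene carbon C1, C1 is bonded to C8, and C8 bears H8. Each left-hand side is a single molecule, a sulfoxide, and each right-hand side consists of two molecules. One of these is identical in the two reactions: a small sulfur compound in which S3 is bonded to its methyl group and to O2, and O2 carries the former H8. The other is an alkene whose two double-bonded carbons are C8 and C1. The new bond on the right-hand side is H8-O2. The bonds H8-C8 and C1-S3 are lost, C8-C1 rises to a double bond, and S3-O2 drops to a single bond. The one group that is changed is the substituent on C8: a 2-fluorophenyl group in the 2-fluorophenyl member and a dimethoxymethyl group in the dimethoxymethyl member. On the left-hand side this group sits directly on C8, one of the atoms whose bonds change. On the right-hand side it sits on the same atom, now an alkene carbon.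

What is compared throughout is the electronic reaction energy in the gas phase; a difference of 1.0 kcal/mol or less is too close to call; above that, the lower reaction energy is the more negative or less positive one; either member's reaction energy is a difference between the separate, relaxed molecules of the two sides: right-hand side less left-hand side; structures are not part of the comparison: reactants and products are those optimised at B3LYP-D3(BJ)/def2-SVP for both levels.

The 2-fluorophenyl member has a reaction energy of 12.0 kcal/mol at B3LYP-D3(BJ)/def2-SVP, the dimethoxymethyl member one of 14.9 kcal/mol, so that the 2-fluorophenyl member lies 2.9 kcal/mol lower.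

At B3LYP-D3(BJ)/def2-TZVP the reaction energy of the 2-fluorophenyl member is 17.7 kcal/mol and that of the dimethoxymethyl member 19.9 kcal/mol; the two differ by 2.2 kcal/mol, with the 2-fluorophenyl member the lower.

The difference, the dimethoxymethyl member's reaction energy less the 2-fluorophenyl member's, is itself a reaction energy: that of a formal exchange, the dimethoxymethyl member's reaction run forwards and the 2-fluorophenyl member's run backwards.

Putting B3LYP-D3(BJ)/def2-TZVP in place of B3LYP-D3(BJ)/def2-SVP shifts the 2-fluorophenyl member's reaction energy by +5.7 kcal/mol and the dimethoxymethyl member's by +5.0 kcal/mol; the difference between the two changes by 0.7 kcal/mol, from +2.9 kcal/mol to +2.2 kcal/mol.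

For this class the count runs over 80 pairs, which draw on 76 reactions: 0.7 kcal/mol is the median size of a difference's change, 5.0 kcal/mol that of a reaction energy's shift; in eight pairs out of ten the change is 1.2 kcal/mol or less; 46 pairs can be ranked at B3LYP-D3(BJ)/def2-SVP, and at B3LYP-D3(BJ)/def2-TZVP the ranking is unchanged in 41, reversed in none and lost, as too close, in 5; the pairs counted for the class include this pair.

If a further pair from the class is to be judged, carry the difference at B3LYP-D3(BJ)/def2-SVP over unchanged; eight times out of ten the difference at B3LYP-D3(BJ)/def2-TZVP lies within 1.2 kcal/mol of that; the ranking is kept in 41 of 46 ranked pairs; a difference changes by 0.7 kcal/mol in the median, a reaction energy on its own shifts by 5.0 kcal/mol: at least twice as much; agreement between the two settings is counted; the accuracy of either level is a separate matter.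

This pair: a change of 0.7 kcal/mol in the difference, within the 1.2 kcal/mol that covers eight pairs in ten; and the 2-fluorophenyl member keeps the lower reaction energy from B3LYP-D3(BJ)/def2-SVP to B3LYP-D3(BJ)/def2-TZVP.

How often such an estimate holds was counted on some computed cases of the class; for further cases it may hold less often.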